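`CC(=O)[N-:8]/[N+:4](C)=[N:6]/C(F)(F)F.N#CC[C:5]#[CH:7]`

Which bonds among N8, N4, N6, C5 and C7 have to be made, and which have to give way, in `CC(=O)[N-:8]/[N+:4](C)=[N:6]/C(F)(F)F.N#CC[C:5]#[CH:7]>>CC(=O)[N:8]1[N:4](C)[N:6](C(F)(F)F)[C:5](CC#N)=[CH:7]1`? The step drawn here, read from left to right, is a 1,3-dipolar cycloaddition of an azimine to an alkyne.

Take the azimine, `CC(=O)[N-:8]/[N+:4](C)=[N:6]/C(F)(F)F`, atom by atom. Its chain of three nitrogens runs N8, N4, N6. N8 stands at one end of the chain, with the formal negative charge and an acetyl group. N4 is the middle nitrogen, with the formal positive charge and a methyl group, and it is double-bonded to N6. N6 stands at the other end of the chain and carries a trifluoromethyl group. Each of the three nitrogens therefore has one substituent, and the three substituents are all different.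

The alkyne, `[CH:7]#[C:5]CC#N`, has four carbons. Its triple bond runs between C5 and C7. C7 is the end of the chain and carries one hydrogen. C5 carries a methylene group, and that methylene group carries the cyano group. The two alkyne carbons are therefore different as well: one bears a hydrogen, the other a cyanomethyl group.

Now the bookkeeping. Two bonds form. N6-C5 is a new bond, joining the nitrogen with the trifluoromethyl group to the carbon with the cyanomethyl group. N8-C7 is a new bond, joining the nitrogen with the acetyl group to the carbon with the hydrogen. N6-N4 drops to a single bond. C5-C7 goes from a triple bond to a double bond. N8 and N4 are drawn with a single bond between them on both sides of the arrow. The formal charges on N8 and N4 are absent from the drawn product.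

That product, `CC(=O)[N:8]1[CH:7]=[C:5](CC#N)[N:6](C(F)(F)F)[N:4]1C`, is a ring of five atoms: N8, N4, N6, C5 and C7, with C7 joined back to N8. Every group stays where it started: acetyl on N8, methyl on N4, trifluoromethyl on N6, cyanomethyl on C5 and hydrogen on C7.

At the saddle point the reacting atoms form a ring of five atoms.

Energies are electronic, at B3LYP-D3(BJ)/def2-SVP in the gas phase, counted from the complex of the two partners; how far a bond has come means the share made of its change in Wiberg bond order between the path's two ends. 16.0 kcal/mol up to the saddle point, -51.1 kcal/mol from end to end of the path. At the saddle point N6-C5 measures 2.27 Å (bond order 0.27) and N8-C7 measures 2.09 Å (bond order 0.34). At the saddle point the two forming bonds have come 29% of their way on the mean; its class, 158 steps computed alike, has a median of 30%, with eight of ten from 28% to 32%: this step lies at the lower edge of that span, within a point of its end. Up to a reaction energy of -51.5 kcal/mol, their median, these steps make up the more downhill half, with saddle points at a median of 29%; the other half at 30%: within a point of each other: in this class the two halves do not part; this step is of the less downhill half. Three classes computed alike, in the order of their median reaction energies, each with that median and with the median of how far the bonds have come at its saddle points: this step's own class, 158 steps: -51.5 kcal/mol, 30%; 2,117 steps of the kind a Claisen-type [3,3]-sigmatropic rearrangement of an allyl vinyl or allyl aryl ether, sulfide or amine: -16.3 kcal/mol, 44%; 71 steps of the kind a 1,3-dipolar cycloaddition of nitrous oxide to an alkene: +0.9 kcal/mol, 42%. Within 2 points of the median of this step's class: there lie eight of ten or more of its steps, and so much a next step of the class has to allow for. At the more reliable ωB97M-V/def2-TZVP the median reaction energy for the 1,3-dipolar cycloaddition of nitrous oxide to an alkene would be about -5 kcal/mol in place of +0.9 kcal/mol, so over half of the steps counted for it are downhill, not uphill.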